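Question: how high is the barrier of the cycloaddition `Cl[C:5]1=[CH:7]CC[CH:2]=[CH:9]1.O=[N+]([O-])[CH:8]=[CH2:3]>>O=[N+]([O-])[C@H:8]1[C@@H:7]2CC[C@@H:2]([CH:9]=[C:5]2Cl)[CH2:3]1` when the stationary points optimised at B3LYP-D3(BJ)/def2-SVP are evaluated at the other two levels of theory?

Answer. Start from the structures as drawn. The diene `Cl[C:5]1=[CH:7]CC[CH:2]=[CH:9]1` is a ring of six atoms with two double bonds, C5-C7 and C2-C9, joined through the single bond C5-C9. The chlorine atom sits on C5, an inner carbon of the diene unit; C7 and C2 are its ends, and each of them is attached to one of the two ring methylene groups. The partner `O=[N+]([O-])[CH:8]=[CH2:3]` carries the nitro group on C8, while C3 is an unsubstituted methylene end.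

Two bonds form: C7-C8 is a new bond, and C2-C3 is a new bond. C7-C5 drops to a single bond, C9-C2 drops to a single bond and C8-C3 drops to a single bond, whereas C5-C9 rises to a double bond. The product `O=[N+]([O-])[C@H:8]1[C@@H:7]2CC[C@@H:2]([CH:9]=[C:5]2Cl)[CH2:3]1` is bicyclic, with the nitro-bearing C8 next to C7 and the chlorine on the remaining double bond. At the saddle point the reacting atoms form a ring of six atoms, and the approach is endo.

What remains open is a matter of energy. How high does the saddle point lie above the two separate molecules? What does each of the three levels give for it? A convention comes before any energy: what follows is electronic energy at B3LYP-D3(BJ)/def2-SVP in the gas phase wherever nothing else is named, with each barrier counted from the separated molecules.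

As for the barriers, with the saddle point and the minima on both sides kept as optimised at B3LYP-D3(BJ)/def2-SVP, the barrier in electronic energy above the separated molecules in the gas phase comes to 8.2 kcal/mol at B3LYP-D3(BJ)/def2-SVP, 19.5 kcal/mol at B3LYP/def2-SVP and 13.6 kcal/mol at ωB97X-D/def2-SVP.

The reaction energies come next. The geometry's own level yields a reaction energy in electronic energy between the separate, relaxed molecules of the two sides at B3LYP-D3(BJ)/def2-SVP in the gas phase that comes to -42.2 kcal/mol. Leaving out the dispersion term yields a reaction energy in electronic energy between the separate, relaxed molecules of the two sides at B3LYP/def2-SVP//B3LYP-D3(BJ)/def2-SVP in the gas phase that comes to -32.8 kcal/mol. The third level yields a reaction energy in electronic energy between the separate, relaxed molecules of the two sides at ωB97X-D/def2-SVP//B3LYP-D3(BJ)/def2-SVP in the gas phase that comes to -48.6 kcal/mol.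

Now the shifts of the barrier. For the dispersion term, at B3LYP-D3(BJ)/def2-SVP, in electronic energy, the D3(BJ) dispersion term lowers the barrier, counted from the separated molecules, by 11.3 kcal/mol. For the remaining level, in electronic energy in the gas phase, the change from B3LYP-D3(BJ)/def2-SVP to ωB97X-D/def2-SVP//B3LYP-D3(BJ)/def2-SVP raises the barrier, counted from the separated molecules, by 5.5 kcal/mol. Outside that comparison, ωB97M-V/def2-TZVP, which benchmarks usually find more accurate, gives this step a barrier of 15.9 kcal/mol and a reaction energy of -42.9 kcal/mol on the same geometries.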